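`BrC=[C:1]=[O:2].O=[C:9]=[CH:7]C(F)(F)F`

A bromine atom sits on the carbon next to C1 in `[O:2]=[C:1]=CBr`, and that carbon also bears one hydrogen. C1 stands in the middle of its cumulene, with O2 doubly bonded on one side and the bromine-bearing carbon doubly bonded on the other. In `O=[C:9]=[CH:7]C(F)(F)F` a trifluoromethyl group sits directly on C7, beside one hydrogen, and C7 is doubly bonded to C9. C9 is the middle carbon of this second ketene and also carries a doubly bonded oxygen that bears no label. Neither molecule shows a formal charge, and neither contains a ring.

As drawn, the step is `BrC=[C:1]=[O:2].O=[C:9]=[CH:7]C(F)(F)F>>O=[C:9]1[O:2]/[C:1](=C\Br)[C@@H:7]1C(F)(F)F`.

The step drawn here, read from left to right, is a [2+2] cycloaddition of two ketenes to a 4-alkylidene beta-lactone (the diketene type).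

What does the drawing fix before any energy comes into it? C7-C1 forms, and C9-O2 forms. C7-C9 drops to a single bond, and C1-O2 drops to a single bond. The ring of `O=[C:9]1[O:2]/[C:1](=C\Br)[C@@H:7]1C(F)(F)F` has four atoms. In that drawing O2 is singly bonded to both C1 and C9. C9 keeps its unlabelled oxygen as a double bond outside the ring. C1 keeps its double bond to the bromine-bearing carbon, and C7 now carries the trifluoromethyl group, one hydrogen, C1 and C9.

Which bond should lead? The forecaster pictured a nucleophilic attack followed by ring closure. It reasoned that C7 would be the nucleophilic end of its ketene and that C1 would be the electrophilic site. Bromine on the neighbouring carbon should make C1 more receptive. Once C7-C1 had formed appreciably, O2 should take on enolate-like character and C9 acylium-like character. The forecaster concluded that C7-C1 would lead and that C9-O2 would close in a second phase.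

What shape should the path have? It was expected to show two stages, a first of carbon-carbon bond making and a later, easier oxygen-carbon closure. The forecaster judged that the transition state would be central.

And the height of the barrier? The forecaster expected the trifluoromethyl group on C7 to blunt the attack and to raise the barrier. It expected the bromine to compensate in part.

Now the path, from the reactant end onward. What follows is electronic energy at B3LYP-D3(BJ)/def2-SVP in the gas phase wherever nothing else is named, with each barrier counted from the complex of the two partners. The bond orders are of Wiberg's kind, in the IAO basis.

Where does the transition state lie? The transition state comes at 43% of the stretch of the path in which the bonds change. The two new contacts are what to look at in the saddle-point structure: at 43% of the stretch of the path in which the bonds change the electronic energy at B3LYP-D3(BJ)/def2-SVP in the gas phase is 25.4 kcal/mol above the complex of the two partners, with C7-C1 at 1.72 Å (bond order 0.63), C9-O2 at 2.40 Å (0.14). Concerning its place on the path, the blind forecast that the transition state would be central does not hold: judged by how far the bond changes have come, the transition state is early.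

How high is that saddle point? The calculation gives a barrier in electronic energy above the complex of the two partners at B3LYP-D3(BJ)/def2-SVP in the gas phase that comes to 25.4 kcal/mol. Beside it stands a barrier in electronic energy above the complex of the two partners at ωB97M-V/def2-TZVP//B3LYP-D3(BJ)/def2-SVP in the gas phase that comes to 25.7 kcal/mol. The blind forecast of 26.0 kcal/mol for the barrier in electronic energy above the complex of the two partners at B3LYP-D3(BJ)/def2-SVP in the gas phase came out 0.6 kcal/mol too high, which counts as a hit.

Do the two new bonds change together or one after the other? At the transition state, C7-C1 is further along than C9-O2. C7-C1 is half changed at 36% of the stretch of the path in which the bonds change, and C9-O2 is half changed at 70% of that stretch. As for the sequence, the blind forecast that C7-C1 would change before C9-O2 along the path holds: along the path C7-C1 changes before C9-O2.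

What shape does the whole change take? The forecast that the path would run in two stages does not hold: the path runs in one stage.

The same two contacts deserve a second look on the descent: at 98% of the stretch of the path in which the bonds change the electronic energy at B3LYP-D3(BJ)/def2-SVP in the gas phase is 7.3 kcal/mol below the complex of the two partners, with C7-C1 at 1.51 Å (bond order 0.96), C9-O2 at 1.45 Å (0.90).

The point at 98% of that stretch is not the path's end: its energy stands 18.1 kcal/mol above the minimum at the product end of the path. The step has a reaction energy in electronic energy between the minima at the two ends of the path at B3LYP-D3(BJ)/def2-SVP in the gas phase that comes to -25.4 kcal/mol.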